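`[Au+:5]<-1(<-[C:3]2N(c3c(cccc3C)C)C=CN2c2c(C)cccc2C)<-[C:2](#[C:4]1C)c1c([NH2:1])ccc(c1)-c1cc2cc(-c3noc(n3)CC)cnc2cc1`

The organic partner is an aryl alkyne whose carbons C2 and C4 are held side-on by the gold atom Au5, with a methyl group on C4 and an amino group, N1, on the ring carbon next to the one bearing C2. That ring also carries, para to N1, a quinoline substituted by an ethyl oxadiazole.

`[Au+:5]<-1(<-[C:3]2N(c3c(cccc3C)C)C=CN2c2c(C)cccc2C)<-[C:2](#[C:4]1C)c1c([NH2:1])ccc(c1)-c1cc2cc(-c3noc(n3)CC)cnc2cc1>>[Au:5](<-[C:3]1N(c2c(C)cccc2C)C=CN1c1c(cccc1C)C)[C:2]1=[C:4]([NH2+:1]c2c1cc(-c1cc3cc(-c4noc(n4)CC)cnc3cc1)cc2)C`

What happens here is the attack of an ortho heteroatom on an aryl alkyne bound to gold. The ligands of Au5 at the start include a dixylyl imidazolylidene carbene. The source of the geometries and energies is OrbMol v2, a neural network potential. As drawn, C4-N1 forms while Au5-C4 breaks. This is one step of the cycle, from a complex taken as formed. The system is a cation with one charge, computed without a counterion.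

The forecaster saw the drawing, the kind of step, the method and a note on the starting form, but no number. The forecaster took the carbene for a strong donor whose flanks shielded the metal without reaching the alkyne, leaving the gold a little less electrophilic than a phosphite-bound centre yet well suited to hold the vinyl gold product. It noted that the aryl ring could carry positive charge at C2, which argued for attack there, but judged that ring geometry sent N1 to C4 in an endo closure, with gold slipping onto C2 as Au5-C4 opened to a nonbonding distance. The methyl on C4 seemed to add a little hindrance while helping to carry charge, and the remote quinoline and oxadiazole substituent seemed to weaken the nucleophile slightly. The endo approach looked strained, since N1 had to reach across the bent alkyne and the aniline lone pair had to twist out of conjugation, and the forecaster settled on a moderate barrier. The product struck it as an unrelieved ammonium with no base to take a proton and no amine conjugation left, yet a strong gold-carbon sigma bond, a new carbon-nitrogen bond and a ring promised a modest release of energy. It pictured a fairly central saddle point.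

The calculation opens with the energies of the step. OrbMol v2 imitates ωB97M-V/def2-TZVPD, and a small network trained at this level on like steps corrected its electronic energies. The electronic energies hold no zero-point energy. Energies are gas-phase electronic energy, counted from the starting form, if nothing else is said. The step climbs over a 15.0 kcal/mol barrier in electronic energy. The barrier is that of one initial conformer. The guess for the barrier in electronic energy, 14.0 kcal/mol, turned out 1.0 kcal/mol too low. The same step also carries an activation barrier of 15.5 kcal/mol in free energy (298 K, one atmosphere, low modes treated after Grimme). Counted from the start, the final form is 5.5 kcal/mol lower in electronic energy. For the end minus the start in electronic energy the guess was -7.0 kcal/mol, 1.5 kcal/mol too low. The free energy of the step at 298 K comes to -0.7 kcal/mol. The correction enters the electronic energy only, and the thermal terms are the potential's own.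

The geometry comes next. Gold ends on C2 alone, in an indolium ring that carries two hydrogens on N1 and the methyl group on C4. In the starting form Au5-C4 is 2.23 Å, at the top of the barrier 2.72 Å, in the final form 3.07 Å. The guess for Au5-C4 at the saddle point, 2.65 Å, ended up 0.07 Å too short. Au5-C2 is 2.08 Å at the top of the barrier, against 2.27 Å in the starting form and 2.04 Å in the final form. In the starting form the angle Au5-C2-C4 is 72°, at the top of the barrier 106°, in the final form 130°. At the top of the barrier C2-C4 comes to 1.26 Å; it is 1.23 Å in the starting form and 1.33 Å in the final form. Au5-C3 stands at 2.03 Å at the top of the barrier, against 2.02 Å in the starting form and 2.04 Å in the final form. The angle C3-Au5-C2 is 174° both at the top of the barrier and in the final form. At the top of the barrier C4-N1 is 2.31 Å, in the final form 1.52 Å. On C4-N1 in the transition structure the forecaster offered 2.05 Å, which is 0.26 Å too short.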